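In the reaction `O=[N+]([O-])c1cccc([C:3](=[S:8])[O:9][c:7]2ccccc2)c1>>O=[N+]([O-])c1cccc([C:3]([S:8][c:7]2ccccc2)=[O:9])c1`, the reacting atoms on the left form one chain: C3 bears S8 through a double bond and O9 through a single bond, and O9 links C3 to C7, a ring carbon of an unsubstituted phenyl group. The step drawn here, read from left to right, is a 1,3 shift of an aryl group from oxygen to sulfur in O-aryl thiono compounds. The reactant `O=[N+]([O-])c1cccc([C:3](=[S:8])[O:9][c:7]2ccccc2)c1` is a thiono ester. Its third substituent on C3 is a benzene ring with a nitro group meta to C3, one hydrogen-bearing ring carbon lying between the two substituted positions. The nitro group carries the drawing's two formal charges, a positive one on its nitrogen and a negative one on one of its oxygens; the reacting atoms carry none. In the reactant, S8 is terminal, with C3 as its one partner, and C7 has O9 as its one partner outside the phenyl ring. The product `[O:9]=[C:3]([S:8][c:7]1ccccc1)c1cccc([N+](=O)[O-])c1` is an isomer of the reactant, a thiol ester. In it, O9 is the terminal atom, joined to C3 by a double bond, and S8 forms the link between C3 and C7. One bond is new on the product side: C7-S8 forms. One bond is gone: C7-O9 breaks, and C7 passes from O9 to S8. Between the remaining reacting atoms, the drawing shows two changes of bond order: C3-S8 drops to a single bond, and O9-C3 rises to a double bond. By reaction energy is meant the difference between the reactant and the product, each at its lowest located minimum; all energies are electronic energies in the gas phase; the two levels differ in how the energy is computed, not in the structures: the geometries are those of B3LYP-D3(BJ)/def2-SVP. This step's reaction energy is -8.9 kcal/mol at B3LYP-D3(BJ)/def2-SVP and -11.7 kcal/mol at B3LYP-D3(BJ)/def2-TZVP; the shift is -2.8 kcal/mol. Among the 253 steps counted for this class, the same change of level shifts the reaction energy by -2.4 kcal/mol in the median, by -2.9 kcal/mol to -2.2 kcal/mol in eight of ten; this step is among those counted and lies inside that span. On a further step of the class, take 2.4 kcal/mol off its reaction energy at B3LYP-D3(BJ)/def2-SVP to estimate the one at B3LYP-D3(BJ)/def2-TZVP, give or take 0.5 kcal/mol, that span's farthest reach from its median; the margin is on the shift between the two levels alone, not on how accurate either level is. Applied to this step, the rule turns -8.9 kcal/mol into -11.3 kcal/mol (less 2.4 kcal/mol); the value computed at B3LYP-D3(BJ)/def2-TZVP is -11.7 kcal/mol, 0.4 kcal/mol away, inside the margin; the rule aside, 2.8 kcal/mol separates the value at B3LYP-D3(BJ)/def2-SVP from the value at B3LYP-D3(BJ)/def2-TZVP.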